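In `[H]/N=[C:2](C)/[C:1](C)=[C:6](/O)[O:5]C>>[H]/N=[C:2](\C)[O:5]C.C[C:1]#[C:6]O`, C6 carries a hydroxy group and the methoxy group bound through O5, C1 carries a methyl group, and C2 carries a methyl group and the imine nitrogen, which bears one hydrogen. Sorted by what happens to the bonds, this step stands with steps that start from one molecule, from a public data set, recomputed alike, in which likewise a carbon-oxygen bond forms, a carbon-carbon bond breaks, a carbon-oxygen bond breaks and a carbon-carbon double bond becomes a triple bond. In the steps of one class the same bonds change and the same ones share an atom; the members have at most 10 non-hydrogen atoms. The reactant `[H]/N=[C:2](C)/[C:1](C)=[C:6](/O)[O:5]C` is a single open chain in which the imine carbon C2 is joined by a single bond to C1, and C1 is joined by a double bond to C6. Along this chain O5 stands two bonds away from C1 and three from C2. In the step C6-O5 breaks and the new bond C2-O5 forms, which carries the methoxy group from C6 to C2. C1-C2 breaks as well, and the chain comes apart into two molecules. The reacting atoms form a ring of four atoms at the saddle point, namely C1, C2, O5 and C6. One product, `[H]/N=[C:2](\C)[O:5]C`, is an imidate, in which C2 now bears O5 in place of C1. The other, `C[C:1]#[C:6]O`, is an alkynol: new in it is the triple bond C6-C1, with a methyl group on C1 and a hydroxy group on C6. The geometries come from B3LYP-D3(BJ)/def2-SVP; the barriers, electronic energies in the gas phase, count from the minimum at the reactant end of the path. This step's barrier reads 94.8 kcal/mol at B3LYP-D3(BJ)/def2-SVP and 95.9 kcal/mol at ωB97M-V/def2-TZVP, a move by +1.1 kcal/mol. For that change the class's median is +0.3 kcal/mol over 87 steps computed alike; eight of ten lie between -4.0 kcal/mol and +4.1 kcal/mol; this step lies inside that span. In the median the class hardly moves, by +0.3 kcal/mol: what matters is the allowance; the barrier at ωB97M-V/def2-TZVP of a next step computed alike is estimated by its barrier at B3LYP-D3(BJ)/def2-SVP with the class's median added, give or take 4.3 kcal/mol: of the steps counted, eight of ten or more bear that out. Left as it stands, this step's 94.8 kcal/mol at B3LYP-D3(BJ)/def2-SVP lies 1.1 kcal/mol from its barrier at ωB97M-V/def2-TZVP; once the median is added the distance is 0.8 kcal/mol (the sum: 95.1 kcal/mol): within the allowance. The 87 steps counted include this step.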